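`C[C-:4]=[N+:9]=[CH:6]C.N[CH:1]=O`

Which atoms take part when C4-H1 and C6-C1 are made, C1-H1 is broken and C6-N9 drops to a single bond in `C[C-:4]=[N+:9]=[CH:6]C.N[CH:1]=O>>C/[CH:4]=[N:9]/[CH:6](C)[C:1](N)=O`, and what barrier does that step carry? A class here gathers steps in which the same bonds change; in this step a carbon-carbon bond forms, a carbon-hydrogen bond forms, a carbon-hydrogen bond breaks and a carbon-nitrogen double bond becomes a single bond; its fellow members are steps that start from two molecules, from a public data set, recomputed here. Of a structure only the changing bonds, and which of them have an atom in common, decide on membership; 9 non-hydrogen atoms is the largest member's size. The molecule `C[C-:4]=[N+:9]=[CH:6]C` is an open chain of four carbons and one nitrogen. N9 stands in the middle of the chain, with a formal positive charge and a double bond to each of C4 and C6. C4 carries a formal negative charge and a methyl group; C6 carries one hydrogen and a methyl group. The partner `N[CH:1]=O` is formamide: C1 bears the amino group, the carbonyl oxygen and H1. H1 leaves C1 for C4, the carbon with the negative charge: C1-H1 breaks and C4-H1 forms. C1 joins C6 as C6-C1 forms, and C6-N9 drops to a single bond. In the product `C/[CH:4]=[N:9]/[CH:6](C)[C:1](N)=O`, C4 bears the former H1 and its methyl group, C6 bears its hydrogen, its methyl group and the amide carbon C1, and the formal charges are gone. On geometries from B3LYP-D3(BJ)/def2-SVP throughout: electronic energies in the gas phase, with barriers from the separated molecules. From M06-2X/def2-TZVP to ωB97M-V/def2-TZVP this step's barrier goes from 22.0 kcal/mol to 20.6 kcal/mol: by -1.4 kcal/mol. The 54 steps of its class computed alike show -1.4 kcal/mol in the median for that change, eight of ten between -2.1 kcal/mol and -0.5 kcal/mol: this step lies inside that span. For a next step computed alike expect the barrier at ωB97M-V/def2-TZVP within 0.9 kcal/mol of its barrier at M06-2X/def2-TZVP plus the class's median: eight of ten or more of the counted steps lay inside. If nothing is added, this step's barrier at M06-2X/def2-TZVP is 1.4 kcal/mol off the one at ωB97M-V/def2-TZVP; the class's median added gives a sum of 20.6 kcal/mol, 0.0 kcal/mol away: within the allowance. This step belongs to the 54 steps counted.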